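In `CC(C)(C)[C:2]([CH:3]=[CH2:4])=[CH2:1].FC(F)[CH:5]=[O:7]>>CC(C)(C)[C:2]1=[CH:3][CH2:4][O:7][C@H:5](C(F)F)[CH2:1]1` two new bonds have to be made, C1-C5 and C4-O7. C5-O7 drops to a single bond, C1-C2 and C3-C4 each drop to a single bond, and C2-C3 rises to a double bond. Reading the drawing: the product ring runs through C1, C2, C3, C4, O7 and C5, six atoms, with the tert-butyl group on C2 and the difluoromethyl group on C5. The step drawn here, read from left to right, is a hetero-Diels-Alder reaction of a diene with a heterodienophile. The saddle point in these notes is exo, with the difluoromethyl group as reference, and its reacting atoms form a ring of six atoms.

Questions for later me: how high is the barrier, and how many numbers can claim that name for one saddle point? Which kind of energy, and which zero?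

Ground rule for these notes: unless something else is named, barriers are counted from the separated molecules and given in electronic energy, in the gas phase, at ωB97M-V/def2-TZVP//B3LYP-D3(BJ)/def2-SVP. The reference number is a 16.2 kcal/mol barrier at ωB97M-V/def2-TZVP//B3LYP-D3(BJ)/def2-SVP in the gas phase, in electronic energy, above the separated molecules.

Now walk through the kinds of energy. Next along the chain comes an 18.4 kcal/mol barrier at ωB97M-V/def2-TZVP//B3LYP-D3(BJ)/def2-SVP in the gas phase, in electronic energy with zero-point energy, above the separated molecules. After that stands a 17.4 kcal/mol barrier at ωB97M-V/def2-TZVP//B3LYP-D3(BJ)/def2-SVP in the gas phase, in enthalpy, above the separated molecules. The free energy of activation is the free-energy difference between the saddle point and its starting state, the energy that enters the rate constant of transition-state theory. The plain harmonic version comes out as a 31.9 kcal/mol barrier at ωB97M-V/def2-TZVP//B3LYP-D3(BJ)/def2-SVP in the gas phase, in free energy (harmonic, 1 atm), above the separated molecules. With the low modes handled after Grimme, the entry is a 32.5 kcal/mol barrier at ωB97M-V/def2-TZVP//B3LYP-D3(BJ)/def2-SVP in the gas phase, in free energy (low modes after Grimme, 1 atm), above the separated molecules. The standard state is the remaining switch, and the harmonic entry for it is a 30.0 kcal/mol barrier at ωB97M-V/def2-TZVP//B3LYP-D3(BJ)/def2-SVP in the gas phase, in free energy (harmonic, 1 M), above the separated molecules. Its partner with the Grimme treatment is a 30.6 kcal/mol barrier at ωB97M-V/def2-TZVP//B3LYP-D3(BJ)/def2-SVP in the gas phase, in free energy (low modes after Grimme, 1 M), above the separated molecules.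

From where does the count start? Two partners offer a choice: the separated molecules or the complex that they form. Switching the zero gives a 19.6 kcal/mol barrier at ωB97M-V/def2-TZVP//B3LYP-D3(BJ)/def2-SVP in the gas phase, in electronic energy, above the complex of the two partners. The free-energy counterpart is a 22.9 kcal/mol barrier at ωB97M-V/def2-TZVP//B3LYP-D3(BJ)/def2-SVP in the gas phase, in free energy (harmonic, 1 atm), above the complex of the two partners. How far apart do the two zeros lie in the geometry calculation? Counted from the complex of the two partners the barrier in electronic energy at B3LYP-D3(BJ)/def2-SVP in the gas phase is 7.5 kcal/mol higher than counted from the separated molecules. One caution: in a basis of this size each partner borrows the other's basis functions once the two are close, which lowers the complex and the transition state by a few kcal/mol against the separated molecules (basis-set superposition).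

Where does the step lead? The geometry calculation has a -28.5 kcal/mol reaction energy at B3LYP-D3(BJ)/def2-SVP in the gas phase, in electronic energy, between the minima at the two ends of the path. The step ends with a -30.9 kcal/mol reaction energy at ωB97M-V/def2-TZVP//B3LYP-D3(BJ)/def2-SVP in the gas phase, in electronic energy, between the minima at the two ends of the path.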